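One bond has to be made and two broken in `CC(=O)Oc1cccc[c:7]1[C:3](=O)[N:9]=[N+:8]=[N-:4]>>CC(=O)Oc1cccc[c:7]1[N:9]=[C:3]=O.[N:8]#[N:4]`: C7-N9 forms, C7-C3 breaks and N9-N8 breaks. Two further bonds change their order, C3-N9 and N8-N4.

What stands at these atoms in the reactant? C7 is a carbon of a six-membered benzene ring, and the ring carbon next to it carries an acetate ester group through the ester's single-bonded oxygen. C3 is a carbonyl carbon, bonded to C7, to its oxygen and to N9. From there runs the azide chain, with N9, N8 and N4 in a row and double bonds drawn between them. As drawn, N8 bears a positive formal charge and N4 a negative one, and the molecule as a whole is neutral.

What becomes of the azide chain? N9-N8 breaks, and N8 and N4 leave as a molecule of dinitrogen with no formal charge on either atom. In that molecule N8-N4 rises to a triple bond. N9 stays on C3, and C3-N9 rises to a double bond.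

What becomes of the ring? C7-C3 breaks and C7-N9 forms, so the ring carbon passes from C3 to the neighbouring N9. The aryl group changes its partner within the molecule, and no bond inside the ring is touched. C3 keeps its oxygen and ends bonded to N9 and to that oxygen by double bonds, which makes up the isocyanate group. The ester group stays as drawn on the ring carbon next to C7.

How high is the saddle point between the azide and the isocyanate?

Energies are electronic, at B3LYP-D3(BJ)/def2-SVP; the barrier is counted from the minimum at the reactant end of the path; each number in a solvent rests on single points at the gas-phase geometries and is set against the gas phase; 0.5 kcal/mol or less counts as about the same. The calculation gives this rearrangement a barrier of 39.1 kcal/mol in the gas phase.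

The conductor-like model lowers the barrier by 1.8 kcal/mol in acetonitrile and lowers it by 1.0 kcal/mol in toluene. SMD lowers the barrier by 1.3 kcal/mol in acetonitrile and lowers it by 0.4 kcal/mol in toluene: the second counts as about the same as in the gas phase. Between the conductor-like model and SMD the barrier differs most for toluene: by 0.6 kcal/mol, SMD's being the higher.

By charge is meant the IAO charge. The labelled atoms are C3, the carbonyl carbon; C7, the ring carbon that bears it; and N9, N8 and N4, the three nitrogens of the azide chain; at them C7-N9 forms, C7-C3 breaks, N9-N8 breaks, C3-N9 rises to a double bond and N8-N4 rises to a triple bond. At the transition state the labelled atoms bear 0.41 e less charge, signs aside, than at the reactant end of the path. Take 100 steps computed alike whose labelled atoms bear over 0.10 e less charge, signs aside, at the transition state: acetonitrile in the conductor-like model lowers the barrier in 31 of them, leaves it about the same in 37 and raises it in 32; this step is among the 31 with the lower barrier; in SMD acetonitrile lowers this step's barrier. B3LYP-D3(BJ)/def2-SVP puts this step's gas-phase barrier too high: on the same geometries ωB97M-V/def2-TZVP gives 30.3 kcal/mol.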